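What barrier does the step `COC(=O)[N:1]=[N+:3]=[N-:6].c1cncc(C[C:4]#[CH:8])c1>>COC(=O)[n:1]1[n:3][n:6][c:4](Cc2cccnc2)[cH:8]1` have, how long are the two forming bonds at its transition state, and where on the path does that transition state stand?

The forecaster reasoned from the structures that the azide would serve as the three-atom dipole and the terminal alkyne as the dipolarophile. It thought that the new bonds would close in a single saddle point with no intermediate on the way. The ester group sits on N1, the methylene that leads to the pyridine ring sits on C4, and C8 carries the terminal hydrogen. Both N1-C8 and N6-C4 form in the drawn step. The drawn product holds a five-membered ring.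

The forecaster argued that the alkyne would have to bend and the linear azide would have to kink, and that bringing two partners into one ordered transition state should add a further free-energy cost. It reasoned that the ester group on N1 should lower the empty orbital of the azide and make it more electrophilic, and that this should trim the barrier somewhat. The forecaster expected N1-C8 to be somewhat shorter than N6-C4, because the terminal carbon should be easier to reach and polarization should favour that contact. The saddle point should sit about midway between the separated partners and the finished ring.

The step drawn here, read from left to right, is a 1,3-dipolar cycloaddition of an azide to an alkyne.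

Partner A is `COC(=O)[N:1]=[N+:3]=[N-:6]`, which bears N1, N3 and N6, and partner B is `[CH:8]#[C:4]Cc1cccnc1`, which bears C4 and C8. The path runs in one stage.

What does the optimised geometry say about the two contacts? The calculated saddle point has N1-C8 measuring 2.19 Å at the transition state; the forecast of 2.18 Å for N1-C8 proved 0.01 Å too short, which counts as a hit. The optimised structure also has N6-C4 measuring 2.17 Å. The forecast of 2.32 Å for N6-C4 proved 0.15 Å too long, which counts as a hit. N1-C8 at the transition state, 2.19 Å, and N6-C4, 2.17 Å, are about the same. The finished ring closes with N1-C8 measuring 1.37 Å at the product end of the path and N6-C4 measuring 1.38 Å.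

By bond order is meant the Wiberg bond order in the IAO basis, by charge the IAO charge, at B3LYP-D3(BJ)/def2-SVP. With that measure, how far has each forming bond come? The two contacts reach a bond order of 0.27 for N1-C8 at the transition state and a bond order of 0.30 for N6-C4. Inside the two partners the calculation has a bond order of 2.17 for N3-N6 and a bond order of 2.53 for C8-C4. N1-C8 stands at 22% of its change in bond order, and N6-C4 stands at 23% of its change in bond order. On average the two forming bonds stand at 23% of their change in bond order. The blind forecast that the transition state would be central does not hold: the saddle point is early.

What remains is the energy balance. The level is ωB97M-V/def2-TZVP//B3LYP-D3(BJ)/def2-SVP in the gas phase, the energies are given in free energy (low modes after Grimme, 1 M) and a barrier is counted from the complex of the two partners, unless something else is named. The gap from the HOMO of partner A to the LUMO of partner B at B3LYP-D3(BJ)/def2-SVP, 7.2 eV, is larger than the gap from the HOMO of partner B to the LUMO of partner A at B3LYP-D3(BJ)/def2-SVP, 5.5 eV. The electronic distortion energy of partner A at B3LYP-D3(BJ)/def2-SVP in the gas phase, 20.4 kcal/mol, is larger than that of partner B, 6.9 kcal/mol. Against that cost stands an electronic interaction energy of -13.6 kcal/mol between the two distorted partners at the transition state at B3LYP-D3(BJ)/def2-SVP in the gas phase. The closing of the ring comes with a reaction energy of -54.7 kcal/mol at ωB97M-V/def2-TZVP//B3LYP-D3(BJ)/def2-SVP in the gas phase, in free energy (low modes after Grimme, 1 M), between the minima at the two ends of the path.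

How high is the barrier itself? Here one set of structures, the saddle point and the minima on both sides as optimised at B3LYP-D3(BJ)/def2-SVP, gives a barrier in free energy (low modes after Grimme, 1 M) above the complex of the two partners in the gas phase of 23.1 kcal/mol at B3LYP-D3(BJ)/def2-SVP, 30.1 kcal/mol at M06-2X/def2-TZVP, 23.3 kcal/mol at PBE0-D3(BJ)/def2-TZVP, 27.2 kcal/mol at ωB97X-D/6-311+G(d,p) and 27.6 kcal/mol at ωB97M-V/def2-TZVP. The blind forecast of 29.0 kcal/mol for the barrier in free energy (low modes after Grimme, 1 M) above the complex of the two partners at ωB97M-V/def2-TZVP//B3LYP-D3(BJ)/def2-SVP in the gas phase proved 1.4 kcal/mol too high, which counts as a hit.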